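At the reactant end of the path stand two separate molecules, and the reaction as drawn is `[CH:4]#[N+:2][CH2-:1].COC(OC)[C:9]#[C:6]C>>COC(OC)[C:9]1=[C:6](C)[CH2:1][N:2]=[CH:4]1`. The step drawn here, read from left to right, is a 1,3-dipolar cycloaddition of a nitrile ylide to an alkyne. The first reactant, `[CH:4]#[N+:2][CH2-:1]`, is a chain of three heavy atoms. C4 carries one hydrogen and is joined to N2 by a triple bond; N2 bears a formal positive charge; C1 is a methylene end with a formal negative charge, joined to N2 by a single bond. The second reactant, `COC(OC)[C:9]#[C:6]C`, has its triple bond between two carbons: C6 carries a methyl group, and C9 carries a carbon with two methoxy groups and one hydrogen. At this end C4 and C9 are unbonded, and C1 and C6 are unbonded too.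

Reading the two sides of the arrow against each other, two bonds form, C4-C9 and C1-C6. The product drawn on the right holds a five-membered ring. Around that ring run C1, N2, C4, C9 and C6. C9-C6 is drawn as a triple bond on the left and as a double bond in the ring, while N2-C1 is drawn single on both sides. The methyl group stays on C6, the carbon with the two methoxy groups stays on C9, and C1 keeps its two hydrogens. The formal charges on N2 and C1 are gone on the right: the ring is drawn neutral, with N2 doubly bonded to C4.

The two new bonds are the ones to follow along the path. What follows is electronic energy at B3LYP-D3(BJ)/def2-SVP in the gas phase wherever nothing else is named, with each barrier counted from the complex of the two partners. Charges are IAO charges and bond orders are Wiberg bond orders in the IAO basis. The atoms to look at are the pairs C4 and C9, C1 and C6. 4% into the stretch of the path in which the bonds change, the electronic energy at B3LYP-D3(BJ)/def2-SVP in the gas phase stands at 9.4 kcal/mol above the complex of the two partners; C4-C9 is 2.66 Å long (bond order 0.07), C1-C6 is 2.81 Å long (0.06).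

Where does the transition state lie? The transition state comes at 26% of the stretch of the path in which the bonds change. How far have the two forming bonds come there? The two forming bonds have made 19% of their change in bond order at the transition state, on average: by that measure (under 40% early, over 60% late) it is early; where it lies on the way, in per cent of the stretch, is another measure. How high does the transition state stand over the complex of the two partners? The calculation gives a barrier of 12.4 kcal/mol in electronic energy above the complex of the two partners at B3LYP-D3(BJ)/def2-SVP in the gas phase. Beside it stands a barrier of 12.9 kcal/mol in electronic energy above the complex of the two partners at ωB97M-V/def2-TZVP//B3LYP-D3(BJ)/def2-SVP in the gas phase. The path has a single stage.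

Beyond the transition state, the atoms to look at are again C4, C9, C1 and C6. 77% into the stretch of the path in which the bonds change, the electronic energy at B3LYP-D3(BJ)/def2-SVP in the gas phase stands at 35.3 kcal/mol below the complex of the two partners; C4-C9 is 1.79 Å long (bond order 0.86), C1-C6 is 1.92 Å long (0.82). At 77% of that stretch the path is not yet at its end: the energy there lies 52.6 kcal/mol above the minimum at the product end of the path. The step carries a reaction energy of -87.9 kcal/mol in electronic energy between the minima at the two ends of the path at B3LYP-D3(BJ)/def2-SVP in the gas phase.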